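`c1cncc([SiH2:9][CH2:6][C:5]#[N:8])c1`

A: Si9 carries two hydrogens and a pyridyl ring, and it sits on the methylene carbon C6, whose other neighbour is C5 of the cyano group with N8 at its tip: `c1cncc([SiH2:9][CH2:6][C:5]#[N:8])c1>>c1cncc([SiH2:9][N:8]=[C:5]=[CH2:6])c1`.

B: And on the right side of the arrow?

A: There Si9 stands on N8, with the same ring and the same two hydrogens, and C5 lies between N8 and the methylene carbon C6. So Si9-N8 forms and Si9-C6 breaks, while C6-C5 rises to a double bond and C5-N8 drops to a double bond.

B: What kind of step is this?

A: As drawn, from left to right, this step is a 1,3 shift of silicon from carbon to nitrogen in alpha-silyl nitriles.

B: What would one expect from the structures alone?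

A: The forecaster pictured silicon bonded in part to C6 and N8 at once in one continuous stage. The forecaster argued that N8 would have to bend toward Si9 before it could donate into silicon.

B: And what should help?

A: The forecaster reasoned that the pyridyl ring should make silicon more willing to take up N8. The forecaster thought the cyano group should lower the cost of breaking Si9-C6.

B: Where on the path would the transition state sit?

A: The forecaster expected the two ends to lie close in energy, so the transition state should sit near the middle of the path.

B: And which bond at silicon would move ahead?

A: The forecaster reasoned that donation from N8 could begin while Si9-C6 was still strong, so Si9-N8 should change earlier.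

B: Now the path. On what footing do the numbers stand?

A: The level is B3LYP-D3(BJ)/def2-SVP in the gas phase, the energies are given in electronic energy and a barrier is counted from the minimum at the reactant end of the path, unless something else is named. Further, by bond order is meant the Wiberg bond order in the IAO basis.

B: Where do Si9-N8 and Si9-C6 stand at the outset?

A: 1% into the stretch of the path in which the bonds change, the electronic energy at B3LYP-D3(BJ)/def2-SVP in the gas phase stands at 19.7 kcal/mol above the minimum at the reactant end of the path; Si9-N8 is 2.81 Å long (bond order 0.04), Si9-C6 is 1.98 Å long (0.76).

B: Where does the transition state lie?

A: The transition state is reached at 41% of the stretch of the path in which the bonds change. The blind forecast that the transition state would be central holds: judged by how far the bond changes have come at the transition state, 50% on average (under 40% early, over 60% late), the transition state is central; the per cent of the stretch says where it lies on the way, which is another measure.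

B: And the two bonds on silicon?

A: On the sequence at Si9, the blind forecast that Si9-N8 would change before Si9-C6 along the path stays open: the calculation does not settle it. The forecast that the path would run in one stage holds: the path has a single stage.

B: How high is the barrier?

A: The calculation gives a barrier of 51.8 kcal/mol at ωB97M-V/def2-TZVP//B3LYP-D3(BJ)/def2-SVP in the gas phase, in electronic energy, above the minimum at the reactant end of the path. The path itself carries a barrier of 54.8 kcal/mol at B3LYP-D3(BJ)/def2-SVP in the gas phase, in electronic energy, above the minimum at the reactant end of the path. The blind forecast of 36.0 kcal/mol for the barrier in electronic energy above the minimum at the reactant end of the path at B3LYP-D3(BJ)/def2-SVP in the gas phase turned out 18.8 kcal/mol too low.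

B: What do Si9-N8 and Si9-C6 show at the close of the stretch?

A: 99% into the stretch of the path in which the bonds change, the electronic energy at B3LYP-D3(BJ)/def2-SVP in the gas phase stands at 17.9 kcal/mol above the minimum at the reactant end of the path; Si9-N8 is 1.80 Å long (bond order 0.76), Si9-C6 is 3.34 Å long (0.03). The point at 99% of that stretch is not the path's end: its energy stands 9.0 kcal/mol above the minimum at the product end of the path. The step carries a reaction energy of 8.9 kcal/mol at B3LYP-D3(BJ)/def2-SVP in the gas phase, in electronic energy, between the minima at the two ends of the path. At this level the two ends lie further apart in energy than the forecaster expected.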